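In `CCOc1cc[c:9]([N+:6]#[C-:3])cc1>>CCOc1cc[c:9]([C:3]#[N:6])cc1`, the ring carbon C9 carries the isocyano group through its nitrogen N6, with C3 as the terminal carbon of that group, and an ethoxy group stands para to C9 on the ring. On the right-hand side, C9 is bonded to C3, and N6 is the terminal atom of a cyano group. The C9-C3 bond forms and the C9-N6 bond breaks. As drawn, from left to right, this step is a rearrangement of an isocyanide to a nitrile.

The forecaster reasoned that the isocyanide carried a carbene-like carbon and a positively charged nitrogen. It argued that the nitrile had a normal tetravalent carbon and a neutral nitrogen. It reasoned that the triple bond would be stronger in the nitrile and that the new carbon-carbon bond would be more robust than the carbon-nitrogen bond lost. The step should therefore release energy. The effects of the para ethoxy group were thought to roughly cancel. For the saddle point, the forecaster pictured C9 bridging C3 and N6. It reasoned that a linear, strongly bound unit would have to bend there. It expected the bond from the ring to nitrogen to be largely broken before the new carbon-carbon bond was made. It judged that the aryl pi system and the para donor would help the bridged structure slightly.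

Two quantities now need numbers: the barrier and the reaction energy. Unless something else is named, an energy here is an electronic energy at ωB97M-V/def2-TZVP on geometries from B3LYP-D3(BJ)/def2-SVP in the gas phase, and a barrier is counted from the reactant at its lowest located minimum. For the climb to the saddle point, the calculation arrives at a barrier of 37.9 kcal/mol in electronic energy above the reactant at its lowest located minimum at ωB97M-V/def2-TZVP//B3LYP-D3(BJ)/def2-SVP in the gas phase. The blind forecast of 36.0 kcal/mol for the barrier in electronic energy above the reactant at its lowest located minimum at ωB97M-V/def2-TZVP//B3LYP-D3(BJ)/def2-SVP in the gas phase was 1.9 kcal/mol too low, which counts as a hit. Between the two ends of the step, the computed result is a -20.7 kcal/mol reaction energy in electronic energy between the separate, relaxed molecules of the two sides at ωB97M-V/def2-TZVP//B3LYP-D3(BJ)/def2-SVP in the gas phase. The blind forecast of -22.0 kcal/mol for the reaction energy in electronic energy between the separate, relaxed molecules of the two sides at ωB97M-V/def2-TZVP//B3LYP-D3(BJ)/def2-SVP in the gas phase was 1.3 kcal/mol too low, which counts as a hit.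

The next thing to vary is the level of theory. On the geometries optimised at B3LYP-D3(BJ)/def2-SVP, the saddle point's and those of the minima on both sides, the barrier in electronic energy above the reactant at its lowest located minimum in the gas phase comes to 42.4 kcal/mol at B3LYP-D3(BJ)/def2-SVP, 39.2 kcal/mol at M06-2X/6-31G(d), 38.9 kcal/mol at ωB97X-D/6-311+G(d,p) and 37.9 kcal/mol at ωB97M-V/def2-TZVP. Two of these figures can also be read as shifts. Set against B3LYP-D3(BJ)/def2-SVP, M06-2X/6-31G(d)//B3LYP-D3(BJ)/def2-SVP lowers the barrier, counted from the reactant at its lowest located minimum, by 3.2 kcal/mol, both in electronic energy in the gas phase. Set against B3LYP-D3(BJ)/def2-SVP, ωB97X-D/6-311+G(d,p)//B3LYP-D3(BJ)/def2-SVP lowers the barrier, counted from the reactant at its lowest located minimum, by 3.5 kcal/mol, both in electronic energy in the gas phase.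

Continuum solvent comes last, with two models for each of two solvents. For acetonitrile, going from the gas phase to a conductor-like polarizable continuum model of acetonitrile at B3LYP-D3(BJ)/def2-SVP, in electronic energy, moves the barrier, counted from the reactant at its lowest located minimum, by 0.0 kcal/mol, which counts as about the same, and going from the gas phase to the SMD (solvation model based on density) continuum model of acetonitrile at B3LYP-D3(BJ)/def2-SVP, in electronic energy, moves the barrier, counted from the reactant at its lowest located minimum, by 0.7 kcal/mol, which counts as about the same. For toluene, going from the gas phase to a conductor-like polarizable continuum model of toluene at B3LYP-D3(BJ)/def2-SVP, in electronic energy, moves the barrier, counted from the reactant at its lowest located minimum, by 0.0 kcal/mol, which counts as about the same, and going from the gas phase to the SMD (solvation model based on density) continuum model of toluene at B3LYP-D3(BJ)/def2-SVP, in electronic energy, moves the barrier, counted from the reactant at its lowest located minimum, by 0.3 kcal/mol, which counts as about the same.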